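Both reactions take the same alkyne, `C[C:1]#[CH:9]`, whose methyl group sits on C1 and whose terminal carbon is C9. Its partner is `CC[N+:7](=[CH2:6])[O-:5]` in the ethyl member and `C=CC[N+:7](=[CH2:6])[O-:5]` in the allyl member. The one change is the group on N7. N7 gains no new bond of its own, yet it is bonded to both C6 and O5, the two atoms of this partner that do. The varied group therefore sits one atom away from each reacting end. The carbon-carbon double bond of the allyl group stands unchanged in the drawn product.

What happens to these atoms? In the ethyl member the step reads `CC[N+:7](=[CH2:6])[O-:5].C[C:1]#[CH:9]>>CC[N:7]1[CH2:6][CH:9]=[C:1](C)[O:5]1`. C6-C9 forms, O5-C1 forms, and a ring of five atoms closes, with the same bonds made in the allyl member.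

What does replacing ethyl by allyl do to the barrier? Unless something else is named, an energy here is an electronic energy at ωB97M-V/def2-TZVP on geometries from B3LYP-D3(BJ)/def2-SVP in the gas phase, and a barrier is counted from the separated molecules. In the calculation, from the ethyl member to the allyl member the barrier in electronic energy above the separated molecules at ωB97M-V/def2-TZVP//B3LYP-D3(BJ)/def2-SVP in the gas phase goes down by 1.4 kcal/mol, from 13.7 kcal/mol to 12.3 kcal/mol.

Now the transition states, where the reacting atoms of each member form a ring of five atoms. How far along the path do they stand? By bond order is meant the Wiberg bond order in the IAO basis, at B3LYP-D3(BJ)/def2-SVP. For this pair, the transition state is early in both members.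

How long is C6-C9, the new bond at the carbon attached to N7? The optimised structures settle this directly: C6-C9 at the transition state of the ethyl member, 2.14 Å, is shorter than that bond at the transition state of the allyl member, 2.18 Å.

And the other new bond, O5-C1, at the oxygen attached to N7? The ethyl member has lengths of 2.14 Å for C6-C9 and 2.18 Å for O5-C1 at the transition state of the ethyl member. The allyl member has lengths of 2.18 Å for C6-C9 and 2.19 Å for O5-C1 at the transition state of the allyl member. Beyond these lengths, the two members are about the same in the O5-C1 distance, the share of its change in bond order that C6-C9 has made and the share of its change in bond order that O5-C1 has made, all at the transition state.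

Where does the step end? In both products C6-N7 drops to a single bond, C9-C1 drops to a double bond, and N7 and O5 are drawn as neutral atoms. Between the relaxed end points, the reaction energy in electronic energy between the separate, relaxed molecules of the two sides at ωB97M-V/def2-TZVP//B3LYP-D3(BJ)/def2-SVP in the gas phase for the ethyl member, -51.5 kcal/mol, is higher than that for the allyl member, -52.6 kcal/mol.

How does the barrier look with the method used for the geometries? Taken from those optimisations, the barrier in electronic energy above the separated molecules at B3LYP-D3(BJ)/def2-SVP in the gas phase for the ethyl member, 8.8 kcal/mol, is higher than that for the allyl member, 7.7 kcal/mol.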